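"When trimethylsilyl azide meets this alkyne ester, the ring can close two ways round: which has the lower barrier, and what tells the two transition states apart?"

Let us start from what both routes share, the two molecules themselves. The azide is `C[Si](C)(C)[N:2]=[N+:8]=[N-:3]` and the alkyne is `COC(=O)C[C:1]#[CH:6]`. Read the labels with care. In the azide the chain runs N2, N8, N3, with the trimethylsilyl group on N2, and N3 is the terminal nitrogen. In the alkyne, C1 is the substituted carbon, carrying the methylene and ester arm, and C6 is the terminal carbon with its hydrogen. Each end of the azide chain has to meet one end of the triple bond, and a ring of five atoms closes.

There are two ways to pair those ends, and this is the whole fork. On the substituted carbon at substituted nitrogen path, N2-C1 forms and N3-C6 forms, giving `COC(=O)C[c:1]1[n:2]([Si](C)(C)C)[n:8][n:3][cH:6]1`. On the substituted carbon at terminal nitrogen path, N2-C6 forms and N3-C1 forms, giving `COC(=O)C[c:1]1[n:3][n:8][n:2]([Si](C)(C)C)[cH:6]1`. Walk round each ring from C1: one product runs C1, N2, N8, N3, C6, and the other runs C1, N3, N8, N2, C6. The atoms are the same, but the silyl-bearing N2 stands beside C1 in one ring and beside C6 in the other.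

That leaves three open questions. What do the two new bonds look like at each transition state? How high is each barrier? And what else sets the two paths apart?

One word on terms, as bond change comes up below: by bond order is meant the Wiberg bond order in the IAO basis, at B3LYP-D3(BJ)/def2-SVP.

Take the substituted carbon at substituted nitrogen path. Here the two substituted atoms, N2 and C1, meet, and the two end atoms, N3 and C6, meet. Which new bond is the longer at the saddle point? N2-C1 at the transition state of the substituted carbon at substituted nitrogen path, 2.21 Å, is longer than N3-C6, 2.07 Å. Does a gap in length mean that one bond has come further than its partner? N3-C6 and N2-C1 are about equally far along at the transition state of the substituted carbon at substituted nitrogen path.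

Now turn to the substituted carbon at terminal nitrogen path, where the pairing is crossed: N2 meets C6, and N3 meets C1. Which new bond is the longer in this saddle point? N3-C1 at the transition state of the substituted carbon at terminal nitrogen path, 2.19 Å, is longer than N2-C6, 2.14 Å. And how do these two bonds stand to each other in progress? N2-C6 and N3-C1 are about equally far along at the transition state of the substituted carbon at terminal nitrogen path.

With both saddle points described, we can come to the energies. For all that comes next, unless the sentence names something else, read every energy as electronic energy at ωB97M-V/def2-TZVP on geometries from B3LYP-D3(BJ)/def2-SVP in the gas phase and every barrier as measured from the separated molecules.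

How high are the two saddle points? Going from the substituted carbon at substituted nitrogen path to the substituted carbon at terminal nitrogen path raises the barrier in electronic energy above the separated molecules at ωB97M-V/def2-TZVP//B3LYP-D3(BJ)/def2-SVP in the gas phase by 1.9 kcal/mol, from 19.8 kcal/mol to 21.7 kcal/mol. On that comparison, the substituted carbon at substituted nitrogen path is favoured over the substituted carbon at terminal nitrogen path, of the paths computed.

What sets the two transition states apart? Where do they lie along their paths, and how much bond change has each made? The transition state is early in both paths, and the two paths are about the same in the mean share of their change in bond order that the two forming bonds have made and the synchronicity, all at the transition state. What differs is the pairing drawn at the start: N2 meets C1 on one path and C6 on the other.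

Do the two products differ in energy? On the product side, the reaction energy in electronic energy between the separate, relaxed molecules of the two sides at ωB97M-V/def2-TZVP//B3LYP-D3(BJ)/def2-SVP in the gas phase on the substituted carbon at substituted nitrogen path, -69.5 kcal/mol, and that on the substituted carbon at terminal nitrogen path, -70.4 kcal/mol, are about the same.

One more pair of barrier values remains to set beside those above: the barrier in electronic energy above the separated molecules at B3LYP-D3(BJ)/def2-SVP in the gas phase on the substituted carbon at substituted nitrogen path, 12.6 kcal/mol, is lower than that on the substituted carbon at terminal nitrogen path, 16.5 kcal/mol.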